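`c1ccc(OC[C:2](c2nccs2)=[O:4])cc1.[RuH2:5]<-1<-2(<-[C-]#[O+])<-[P](C)(C)CC[NH:3]2CC[P]1(C)C`

How much energy does this ketone need to take a hydrogen from the ruthenium complex beside it? Its carbonyl carbon C2 is bonded to O4, to an aromatic ring holding nitrogen and sulfur, and to a methylene carbon bearing a phenoxy group, and the drawing gives the ketone no bond to Ru5. Here are the ketone and the ruthenium hydride complex: `c1ccc(OC[C:2](c2nccs2)=[O:4])cc1.[RuH2:5]<-1<-2(<-[C-]#[O+])<-[P](C)(C)CC[NH:3]2CC[P]1(C)C>>c1ccc(OC[C@H:2](c2nccs2)[O-:4])cc1.[RuH+:5]<-1<-2(<-[C-]#[O+])<-[P](C)(CC[NH:3]1CC[P]2(C)C)C`

What happens here is a hydride transfer from ruthenium to a carbonyl carbon, which gives an ion pair. At the start the two molecules form a single complex. A neural network potential named OrbMol v2 gave both geometries and energies. The ligands on Ru5 at the start include carbon monoxide and an amine pincer with two dimethylphosphino arms. Ru5 also holds a second hydrogen besides H5, and N3 carries H3. As the drawing has it, C2-H5 forms, and Ru5-H5 breaks. The step ends at an ion pair, in which O4 is held by H3 on N3. It is not drawn, but at the end H5 is still held by Ru5 as well.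

The forecaster was given the drawing, the kind of step, the method and a note on the starting form, and no number. The forecaster judged Ru5-H5 weak and H5 strongly nucleophilic, reasoning that H5 sat opposite the second hydride and that each donor pushed against the other. It reasoned that the carbon monoxide, opposite the amine, did little to calm H5, and that the dimethylphosphino arms added donation with little hindrance. It expected the ketone to be activated too, with the electron-poor ring and the phenoxy-bearing carbon stabilising the developing alkoxide, and with N3-H3 hydrogen-bonding to O4 to guide an outer-sphere transfer. The forecaster therefore expected a low barrier, mostly the cost of separating charge and bending C2 out of plane. It judged the step mildly uphill, reasoning that the two ions stayed in contact and that the new C2-H5 bond paid for the lost carbonyl double bond. From that it expected a moderately late saddle point, with C2-H5 far from a finished bond and Ru5-H5 stretched only modestly.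

Now for what the calculation found. C2-H5 is 1.73 Å at the transition state; for C2-H5 in the transition state the guess stood at 1.60 Å, 0.13 Å too short. At the transition state Ru5-H5 reads 1.74 Å; for Ru5-H5 in the transition structure the forecast came to 1.85 Å, 0.11 Å too long. O4···H3 is 2.19 Å at the saddle point, and N3-H3 is 1.02 Å at the transition state. O4-C2 is 1.24 Å in the transition structure, and the angle Ru5-H5-C2 is 140° in the transition structure. At the saddle point the angle N3-H3-O4 comes to 147°, and Ru5-N3 is 2.19 Å at the saddle point. No bond lengths are given for the start and the end, as too few were checked.

On to the energies. OrbMol v2 imitates ωB97M-V/def2-TZVPD, and a small network taught at that level on similar steps corrected the electronic energies. The electronic energies hold no zero-point energy, while a hydrogen moves in this step. Counting starts at the starting minimum, in gas-phase electronic energy. The answer to your question is a climb of 5.7 kcal/mol to the saddle point. Only one starting arrangement and conformer of the partners was followed. On the barrier the forecaster named 8.0 kcal/mol, which is 2.3 kcal/mol too high. The second minimum sits 5.3 kcal/mol below the first, and the guess for the end minus the start, 3.0 kcal/mol, turned out 8.3 kcal/mol too high.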